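Eyes on the board, please. `N#[C:10][CH2:1][C:9](N)=[O:5]>>N#[C:10][O:5][C:9](N)=[CH2:1]` is the first reaction, and `Oc1c[n:12][nH:4][cH:3]1>>OC1=[C-:3][NH2+:4][N:12]=C1` is the second reaction.

Begin with what goes into the first reaction, `N#[C:10][CH2:1][C:9](N)=[O:5]`. You have an open chain of three carbon atoms. In the middle stands the methylene carbon C1 with its two hydrogens. On one side C1 carries the cyano group, whose carbon is C10. On the other side it is bonded to C9, the carbon of an amide group. C9 holds the amino group and is doubly bonded to the oxygen O5. What changes? The cyano group moves intact from carbon to oxygen. C1-C10 breaks, and O5-C10 forms. The two bonds in between are redrawn: C9-C1 rises to a double bond, and C9-O5 drops to a single bond. Trace the reacting atoms C1, C9, O5 and C10 round with your finger, and you find that they form a ring of four atoms at the saddle point. The nitrogen of the cyano group and the amino group on C9 ride along untouched, and every hydrogen stays on the atom where it began. What comes out is `N#[C:10][O:5][C:9](N)=[CH2:1]`: a terminal methylene group doubly bonded to C9, the amino group still on C9, and the cyano group now hanging from O5. The carbonyl group is gone, and an alkene and a link from oxygen to the cyano carbon stand in its place.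

All barriers here stand at ωB97M-V/def2-TZVP on geometries from B3LYP-D3(BJ)/def2-SVP in the gas phase; each barrier is counted from the minimum at the reactant end of the path. Temperature 298.15 K; zero-point and thermal terms from a frequency calculation at B3LYP-D3(BJ)/def2-SVP. For the first reaction, in kcal/mol: 82.4 in electronic energy, 81.1 with zero-point energy, 80.5 as an enthalpy, 83.3 as a free energy (harmonic, 1 atm), 82.4 as a free energy (low modes after Grimme, 1 M).

Now the second reaction, which starts from `Oc1c[n:12][nH:4][cH:3]1`. It is a ring of five atoms, three carbons and two nitrogens side by side, a pyrazole. N4 carries a hydrogen of its own, and its neighbour N12 carries none. C3 is bonded to N4 on one side and to a ring carbon with a hydroxy group on the other, and it holds the hydrogen H3. Here a single atom moves, and it goes next door: C3-H3 breaks, and N4-H3 forms. The ring stays closed and keeps all five members. Look at the product, `OC1=[C-:3][NH2+:4][N:12]=C1`. N4 now bears two hydrogens and a positive formal charge, C3 bears no hydrogen and a negative formal charge, and the molecule remains neutral overall. The hydroxy group, N12 and the remaining ring carbon with its hydrogen keep their partners. New at the end is a pair of opposite formal charges on neighbouring atoms, which the starting ring did not have.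

For the second reaction, in kcal/mol: 81.6 in electronic energy, 78.5 with zero-point energy, 78.3 as an enthalpy, 78.6 as a free energy (harmonic, 1 atm), 78.6 as a free energy (low modes after Grimme, 1 M). From 1 atm to 1 M neither free-energy barrier moves: in each reaction one species becomes one saddle point. Apart from the standard state, the last step moves the first reaction's barrier by -0.9 and the second's by 0.0 kcal/mol: the low modes' treatment after Grimme.

Put the two drawings next to each other. In both, something leaves a carbon atom and lands on a nearby atom that is not carbon, and in both nothing is split off and nothing is added. The differences are many. The first reaction happens in an open chain, the second in a ring. The traveller in the first reaction is a cyano group, which passes from C1 past C9 to O5. In the second reaction it is the single atom H3, which goes to the direct neighbour of the carbon it leaves. The first product is drawn free of formal charges, the second with two. How many bonds to hydrogen does each starting molecule have? In the chain you count two on C1 and two on the amino group. In the pyrazole you count one on the hydroxy oxygen, one on N4, H3 on C3 and one on the other ring carbon. You reach four each time. Of the points by which you can sort the two cases, in the second reaction a hydrogen is among the atoms whose bonds form or break, in the first reaction none is; both start from one molecule and end as one.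

For the hydrogen shift and the cyano shift the calculation finds that zero-point energy shifts the second reaction's barrier by -3.1 and the first reaction's by -1.3 kcal/mol; 1.8 kcal/mol lies between the two steps, and the lower one is the second reaction's. Recall your count of bonds to hydrogen: above 2,500 cm-1 the first reaction has four modes in the reactant and four at the saddle point, the second four and three; in both the first count equals the number of bonds to hydrogen atoms. Keep your eye on C3-H3, which breaks in the second reaction: the modes above 2,500 cm-1 move the first reaction's barrier by +0.2 and the second's by -4.8 kcal/mol: the second reaction's part is the lower by 5.0 kcal/mol; all other modes together move the first's by -1.5 and the second's by +1.7 kcal/mol. In the calculations at large, the zero-point step is the lower where a hydrogen is among the atoms whose bonds form or break, as in 79 of 100 pairs of this kind. The modes above 2,500 cm-1 are the stretches of the bonds to hydrogen; in the second reaction the one such bond that breaks has no stretch of that kind at the saddle point: it has become the motion over the barrier, which carries no zero-point energy: so the second reaction's barrier with zero-point energy falls. Now place the cyano shift among reactions of its own kind: -1.3 kcal/mol is the first reaction's zero-point step; the 2,894 reactions from one molecule with no hydrogen among the atoms whose bonds form or break, whose changing bonds close a ring of four, have a median of -1.9, with the first tenth at -3.3 and the last at -0.8 kcal/mol: it lies between the two tenths. Doing likewise for the move of H3 from carbon to nitrogen, you find that the second reaction's zero-point step, -3.1 kcal/mol, lies at the last tenth of the 624 reactions from one molecule, where a hydrogen goes from carbon to nitrogen: median -3.9, first and last tenth -4.9 and -3.1 kcal/mol. For the cyano shift and the hydrogen shift side by side, the two barriers, within 1.0 kcal/mol of each other in electronic energy, lie 3.8 kcal/mol apart in free energy (low modes after Grimme, 1 M), the first reaction's the higher.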